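Student: In `n1cc([c:2]cc1OC)N(C(c1c2c(n[nH]1)cccc2)=O)C[CH:4]=[CH2:3]>>c1c(ncc2N(C(c3[nH]nc4c3cccc4)=O)C[CH:4][CH2:3][c:2]12)OC`, how does the aryl radical at C2 reach the allyl group, and how hard is that step?

Tutor: Begin with what surrounds the reacting atoms. C2 is a carbon of the pyridine ring, and it carries no hydrogen. One of its ring neighbours bears the amide nitrogen; the other bears a hydrogen and stands next to the carbon with the methoxy group. The amide nitrogen also holds an acyl group and the allyl group, whose inner carbon is C4 and whose terminal methylene carbon is C3. The change drawn is an attack of an aryl radical on an allyl group that makes a six-membered ring.

Now the bonds. C3-C2 forms. C3-C4 falls to a single bond, and in the product C4 carries the radical. The drawn structures show no bond breaking.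

So how close are C3 and C2 in the transition state, and how far has C3-C4 stretched there? The optimised structure has C3-C2 of length 2.34 Å at the transition state, alongside a C3-C4 distance of 1.35 Å in the transition state. Set beside this are a C3-C4 distance of 1.32 Å at the path's start and a C3-C4 distance of 1.49 Å at the product end of the path. The new bond comes to a C3-C2 distance of 1.51 Å at the end of the path.

What is the barrier, then? For the energies, values are gas-phase electronic energy, counted from the starting minimum. A neural network potential named OrbMol v2 gave both geometries and energies. The calculation yields a barrier that comes to 3.8 kcal/mol. The barrier rests on one initial conformer.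

And where does the step finish? For that, look at a reaction energy that comes to -40.1 kcal/mol between the path's two minima. The potential imitates ωB97M-V in def2-TZVPD.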